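Note to self, the groups on the reacting atoms as drawn: in `C[C:2](C#N)=[N+:1]=[N-:8]` the diazo carbon C2 carries a methyl group and a cyano group, N1 bears the formal plus charge and the end nitrogen N8 the formal minus charge. In `CC[C:6](C)=[S:5]` the thiocarbonyl carbon C6 carries a methyl group and an ethyl group and is double-bonded to S5, which has nothing else on it. The whole step: `C[C:2](C#N)=[N+:1]=[N-:8].CC[C:6](C)=[S:5]>>CC[C@@:6]1(C)[N:8]=[N:1][C@:2](C)(C#N)[S:5]1`. The step drawn here, read from left to right, is a 1,3-dipolar cycloaddition of a diazo compound to a thiocarbonyl group. Two bonds form: C2-S5 between the diazo carbon and the sulfur, and N8-C6 between the end nitrogen and the thiocarbonyl carbon. C2-N1 drops to a single bond, and S5-C6 drops to a single bond. At the saddle point the reacting atoms form a ring of five atoms. New in the product is a five-membered ring holding the sulfur and both nitrogens, with the formal charges gone; C2 now bears S5 and N1 beside its methyl and cyano groups, and C6 bears S5 and N8 beside its methyl and ethyl groups. Geometries from B3LYP-D3(BJ)/def2-SVP; on them electronic energies in the gas phase, barriers from the separated molecules. From B3LYP/def2-SVP to B3LYP-D3(BJ)/def2-SVP this step's barrier goes from 12.1 kcal/mol to 3.7 kcal/mol: by -8.4 kcal/mol. In its class 47 steps are computed alike, median move -8.4 kcal/mol; eight of ten moves range from -9.3 kcal/mol to -6.8 kcal/mol: this step lies inside that span. In eight of ten or more of these steps the class's median, added to the barrier at B3LYP/def2-SVP, gave the barrier at B3LYP-D3(BJ)/def2-SVP to within 1.6 kcal/mol: on a next step of the class computed alike allow for that much. This step's own barriers, 12.1 kcal/mol at B3LYP/def2-SVP and 3.7 kcal/mol at B3LYP-D3(BJ)/def2-SVP, differ by 8.4 kcal/mol; the sum comes to 3.7 kcal/mol with the median, 0.0 kcal/mol away: within the allowance. The 47 steps counted do not include this step.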